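In this case the forecaster could see the structures, the bonds that change, the level and the medium, and it could see no number of the calculation. Its view held no energy, no length at the transition state and no bond order. As drawn, the step reads `COC(=O)C[C:2](C)([CH3:3])[S@:5](C)=[O:7]>>COC(=O)C[C:2](C)=[CH2:3].C[S:5][OH:7]`. As drawn, from left to right, this step is a sulfoxide syn elimination.

S5 carries a methyl group and O7, and it is bound to C2. C2 also bears a methyl group, C3 and a methylene that leads to the ester group. H3 is one of the hydrogens of C3. On the right of the drawing stand the alkene `[CH2:3]=[C:2](C)CC(=O)OC` and a second product, `C[S:5][OH:7]`, in which O7 carries the former H3 and S5 keeps its methyl group. The H3-O7 bond forms, H3-C3 breaks and C2-S5 breaks, while C3-C2 rises to a double bond and S5-O7 drops to a single bond.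

The forecaster reasoned that O7 would pull H3 off C3 in one stroke with the loss of C2-S5. The forecaster argued that the cost would lie mostly in stretching the carbon-sulfur bond and moving the hydrogen. The forecaster judged the ester group nearly neutral at one methylene from C2. The methyl hydrogen was thought to neither help nor hurt. The forecaster expected some help from C2 flattening toward trigonal. From these considerations the forecaster inferred a figure for the barrier. Hydrogen transfer was expected to stand roughly midway at the transition state. The forecaster assigned a length to a stretched H3-C3 and to a still long H3-O7. Bond making and bond breaking should both stand about midway, and the transition state should then lie centrally along the path.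

The calculation locates a saddle point with a single imaginary frequency of 1038i cm-1. The path runs in one stage. H3-O7 makes up 53% of the stretching of the three forming and breaking bonds in the imaginary mode, while H3-C3 makes up 47% of the stretching of the three forming and breaking bonds in the imaginary mode. C2-S5 makes up 0% of the stretching of the three forming and breaking bonds in the imaginary mode.

The carbon-hydrogen bond is the place to begin. The optimised structure has H3-C3 at 1.10 Å at the reactant end of the path and H3-C3 at 1.32 Å at the transition state. The forecast of 1.36 Å for H3-C3 proved 0.04 Å too long, which counts as a hit. On the oxygen side, the computed path has H3-O7 at 0.98 Å at the product end of the path and H3-O7 at 1.29 Å at the transition state. The forecast of 1.27 Å for H3-O7 proved 0.02 Å too short, which counts as a hit. The bond to sulfur runs from C2-S5 at 1.91 Å at the reactant end of the path to C2-S5 at 2.51 Å at the transition state.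

The next question is how far each bond has come, and that needs a measure. By bond order is meant the Wiberg bond order in the IAO basis, by charge the IAO charge, at B3LYP-D3(BJ)/def2-SVP. The saddle point shows an H3-O7 bond order of 0.40 at the transition state, an H3-C3 bond order of 0.49 and a C2-S5 bond order of 0.35. Between the two carbons the same structure has a C3-C2 bond order of 1.34. The bond order of H3-C3 at the transition state, 0.49, is larger than that of C2-S5, 0.35. H3-O7 has covered 48% of the way to its product bond order at the transition state, and H3-C3 has covered 49% of the way to its product bond order. C2-S5 has covered 57% of the way to its product bond order. The three forming and breaking bonds have made 51% of their change in bond order on average. The blind forecast that the transition state would be central holds: the transition state is central. H3-C3 and H3-O7 are about equally far along at the transition state, and along the path H3-C3 and H3-O7 change together.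

Charge is the other measure of the same structures. At the sulfur, the calculation sets S5 with a charge of 1.01 e at the reactant end of the path beside S5 with a charge of 0.59 e at the transition state. At the oxygen the pair is O7 with a charge of -0.87 e at the reactant end of the path and O7 with a charge of -0.69 e at the transition state. For the migrating hydrogen it is H3 with a charge of 0.15 e at the reactant end of the path and H3 with a charge of 0.23 e at the transition state.

The account now turns to energy. Unless the sentence names something else, read every energy as electronic energy at PBE0-D3(BJ)/def2-TZVP on geometries from B3LYP-D3(BJ)/def2-SVP in the gas phase and every barrier as measured from the minimum at the reactant end of the path. For the overall step the calculation gives a reaction energy of 14.8 kcal/mol in electronic energy between the minima at the two ends of the path at PBE0-D3(BJ)/def2-TZVP//B3LYP-D3(BJ)/def2-SVP in the gas phase. Continuum media come next. At B3LYP-D3(BJ)/def2-SVP, in electronic energy, a conductor-like polarizable continuum model of acetonitrile in place of the gas phase raises the barrier, counted from the reactant at its lowest located minimum, by 1.6 kcal/mol. At B3LYP-D3(BJ)/def2-SVP, in electronic energy, the SMD (solvation model based on density) continuum model of toluene in place of the gas phase moves the barrier, counted from the reactant at its lowest located minimum, by 0.2 kcal/mol: the two values count as about the same. The climb itself remains. Level after level on the same structures (the saddle point and the minima on both sides, from B3LYP-D3(BJ)/def2-SVP), the barrier in electronic energy above the minimum at the reactant end of the path in the gas phase reads 22.2 kcal/mol at B3LYP-D3(BJ)/def2-SVP, 26.0 kcal/mol at B3LYP-D3(BJ)/6-31G(d), 24.6 kcal/mol at PBE0-D3(BJ)/def2-SVP, 29.6 kcal/mol at ωB97X-D/6-311+G(d,p) and 30.7 kcal/mol at PBE0-D3(BJ)/def2-TZVP. The blind forecast of 29.0 kcal/mol for the barrier in electronic energy above the minimum at the reactant end of the path at PBE0-D3(BJ)/def2-TZVP//B3LYP-D3(BJ)/def2-SVP in the gas phase proved 1.7 kcal/mol too low, which counts as a hit.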